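`CC(=O)O/[CH:2]=[CH:7]/[CH:3]=[CH:4]/C.O=C(C(F)(F)F)[CH:9]=[CH2:5]`

Before any number is quoted, what is it that changes? The reacting atoms C2, C7, C3, C4, C9 and C5 form a ring of six at the transition state, which is endo, with the diene s-cis. The diene `CC(=O)O/[CH:2]=[CH:7]/[CH:3]=[CH:4]/C` carries an acetoxy group on C2 and a methyl group on C4. The alkene `O=C(C(F)(F)F)[CH:9]=[CH2:5]` carries the trifluoroacetyl group on C9, and C5 is its methylene end. C4-C9 forms and C2-C5 forms. C4-C3, C7-C2 and C9-C5 each drop to a single bond, and C3-C7 rises to a double bond. What comes out is the cyclohexene `CC(=O)O[C@@H]1C=C[C@H](C)[C@H](C(=O)C(F)(F)F)C1`.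

How high is the saddle point, and what has to be fixed before that question has one answer? A convention comes in at this point: unless something else is named, an energy here is an electronic energy at ωB97M-V/def2-TZVP on geometries from B3LYP-D3(BJ)/def2-SVP in the gas phase, and a barrier is counted from the separated molecules. Under it the calculation finds a barrier in electronic energy above the separated molecules at ωB97M-V/def2-TZVP//B3LYP-D3(BJ)/def2-SVP in the gas phase that comes to 10.7 kcal/mol.

Which kind of energy is meant? Zero-point energy is the vibrational energy that a molecule keeps even in its ground vibrational state. With it included, the same saddle point shows a barrier in electronic energy with zero-point energy above the separated molecules at ωB97M-V/def2-TZVP//B3LYP-D3(BJ)/def2-SVP in the gas phase that comes to 12.7 kcal/mol. What does the thermal correction to enthalpy leave? The computed answer is a barrier in enthalpy above the separated molecules at ωB97M-V/def2-TZVP//B3LYP-D3(BJ)/def2-SVP in the gas phase that comes to 11.7 kcal/mol. And the free energy? Here the calculation has a barrier in free energy (harmonic, 1 atm) above the separated molecules at ωB97M-V/def2-TZVP//B3LYP-D3(BJ)/def2-SVP in the gas phase that comes to 27.5 kcal/mol. As for the size of that step, going from electronic energy to free energy (harmonic, 1 atm) at B3LYP-D3(BJ)/def2-SVP in the gas phase raises the barrier, counted from the separated molecules, by 16.8 kcal/mol. How are the low modes treated? The other treatment yields a barrier in free energy (low modes after Grimme, 1 atm) above the separated molecules at ωB97M-V/def2-TZVP//B3LYP-D3(BJ)/def2-SVP in the gas phase that comes to 27.9 kcal/mol. Which standard state applies? The harmonic value then becomes a barrier in free energy (harmonic, 1 M) above the separated molecules at ωB97M-V/def2-TZVP//B3LYP-D3(BJ)/def2-SVP in the gas phase that comes to 25.6 kcal/mol, and with both changes made one arrives at a barrier in free energy (low modes after Grimme, 1 M) above the separated molecules at ωB97M-V/def2-TZVP//B3LYP-D3(BJ)/def2-SVP in the gas phase that comes to 26.0 kcal/mol.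

What does the choice of level do while the geometries stay fixed? Side by side, keeping the structures of the saddle point and of the minima on both sides as B3LYP-D3(BJ)/def2-SVP gave them, the barrier in electronic energy above the separated molecules in the gas phase is 3.1 kcal/mol at B3LYP-D3(BJ)/def2-SVP, 15.1 kcal/mol at B3LYP/6-31G(d), 8.4 kcal/mol at B3LYP-D3(BJ)/def2-TZVP, 12.0 kcal/mol at ωB97X-D/def2-TZVP and 10.7 kcal/mol at ωB97M-V/def2-TZVP. Each can be set against the level of the geometry. Going from B3LYP-D3(BJ)/def2-SVP to B3LYP/6-31G(d)//B3LYP-D3(BJ)/def2-SVP, in electronic energy in the gas phase, raises the barrier, counted from the separated molecules, by 12.0 kcal/mol. Going from B3LYP-D3(BJ)/def2-SVP to B3LYP-D3(BJ)/def2-TZVP//B3LYP-D3(BJ)/def2-SVP, in electronic energy in the gas phase, raises the barrier, counted from the separated molecules, by 5.4 kcal/mol. Going from B3LYP-D3(BJ)/def2-SVP to ωB97X-D/def2-TZVP//B3LYP-D3(BJ)/def2-SVP, in electronic energy in the gas phase, raises the barrier, counted from the separated molecules, by 8.9 kcal/mol.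

Does a surrounding medium move the barrier? For toluene there are two models: going from the gas phase to a conductor-like polarizable continuum model of toluene at B3LYP-D3(BJ)/def2-SVP, in electronic energy, moves the barrier, counted from the separated molecules, by 0.0 kcal/mol, which counts as about the same, and going from the gas phase to the SMD (solvation model based on density) continuum model of toluene at B3LYP-D3(BJ)/def2-SVP, in electronic energy, moves the barrier, counted from the separated molecules, by 0.3 kcal/mol, which counts as about the same. For acetonitrile the same pair of models is at hand. Going from the gas phase to a conductor-like polarizable continuum model of acetonitrile at B3LYP-D3(BJ)/def2-SVP, in electronic energy, moves the barrier, counted from the separated molecules, by 0.1 kcal/mol, which counts as about the same. Going from the gas phase to the SMD (solvation model based on density) continuum model of acetonitrile at B3LYP-D3(BJ)/def2-SVP, in electronic energy, moves the barrier, counted from the separated molecules, by 0.3 kcal/mol, which counts as about the same.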